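`c1ccc([C:1]#[N+:2][S-:5])cc1.C1CC1[CH:4]=[CH2:9]`

What does replacing the cyclopropyl group on C4 by a methoxymethyl group do to the addition of `[S-][N+]#Cc1ccccc1` across the double bond of an alkene?

The single change is the group on C4. In the cyclopropyl member the alkene is `[CH2:9]=[CH:4]C1CC1`, and in the methoxymethyl member it is `[CH2:9]=[CH:4]COC`. The partner `[S-][N+]#Cc1ccccc1` is the same in both. The cyclopropyl group is a three-membered carbon ring joined to C4 through one of its ring carbons. The methoxymethyl group is joined through a methylene carbon that carries an ether oxygen with a methyl group on it.

With labels, the cyclopropyl member reads `c1ccc([C:1]#[N+:2][S-:5])cc1.C1CC1[CH:4]=[CH2:9]>>c1ccc([C:1]2=[N:2][S:5][CH2:9][C@H:4]2C2CC2)cc1` and the methoxymethyl member reads `c1ccc([C:1]#[N+:2][S-:5])cc1.COC[CH:4]=[CH2:9]>>COC[C@H:4]1[C:1](c2ccccc2)=[N:2][S:5][CH2:9]1`. Both reactions make the same two bonds: C1-C4 forms and S5-C9 forms. In the same step C4-C9 drops to a single bond, and C1-N2 is drawn triple in the reactant and double in the product. The products `c1ccc([C:1]2=[N:2][S:5][CH2:9][C@H:4]2C2CC2)cc1` and `COC[C@@H:4]1[CH2:9][S:5][N:2]=[C:1]1c1ccccc1` each hold a five-membered ring. The varied group therefore stands directly on a reacting atom: C4 gains the new bond to C1, and its neighbour C9 gains the new bond to S5.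

Three questions are open. How high is the barrier in each member? What does each transition state look like? Where does each step end?

For the energies, the level is ωB97M-V/def2-TZVP//B3LYP-D3(BJ)/def2-SVP in the gas phase, the energies are given in electronic energy and a barrier is counted from the separated molecules, unless something else is named. Turning to the barrier itself, going from the cyclopropyl member to the methoxymethyl member lowers the barrier in electronic energy above the separated molecules at ωB97M-V/def2-TZVP//B3LYP-D3(BJ)/def2-SVP in the gas phase by 1.6 kcal/mol, from 10.8 kcal/mol to 9.2 kcal/mol.

Now each transition state in turn. Charges are IAO charges and bond orders are Wiberg bond orders in the IAO basis, at B3LYP-D3(BJ)/def2-SVP. Where on the path does each saddle point stand? The transition state is early in both members.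

The group stands on C4. The bond to look at next is C1-C4, and beside it S5-C9 at the neighbouring carbon. How do these two bonds compare in the cyclopropyl member? In the calculation, C1-C4 and S5-C9 are about equally far along at the transition state of the cyclopropyl member. Set beside each other, the two members are about the same in the mean share of their change in bond order that the two forming bonds have made, the charge on C1, the charge on S5, the charge on C9 and the synchronicity, all at the transition state.

What charge does C4, the atom carrying the change, hold at the saddle point? The charge on C4 at the transition state of the cyclopropyl member, -0.15 e, is more positive than that at the transition state of the methoxymethyl member, -0.18 e.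

Where does each step end? With the ring closed in both products, the reaction energy in electronic energy between the separate, relaxed molecules of the two sides at ωB97M-V/def2-TZVP//B3LYP-D3(BJ)/def2-SVP in the gas phase for the cyclopropyl member, -50.6 kcal/mol, is higher than that for the methoxymethyl member, -53.4 kcal/mol.

Does the gap between the barriers depend on the method of calculation? For the two members, the barrier in electronic energy above the separated molecules at B3LYP-D3(BJ)/def2-SVP in the gas phase for the methoxymethyl member, 4.4 kcal/mol, is lower than that for the cyclopropyl member, 7.0 kcal/mol.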